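The forecaster could see the structures and the bonds that change, and it could see no number of the calculation. The drawing is this: `C[S@:2](=[O:5])[S:1][CH2:4]c1ccc(F)cc1>>C[S:2][OH:5].Fc1ccc([CH:4]=[S:1])cc1`. On the left, S2 carries the methyl group and O5 and is joined to S1. S1 is joined to C4, which carries the fluorophenyl ring and H4. On the right, the former H4 stands on O5. H4-O5 forms, while H4-C4 and S1-S2 break. C4-S1 rises to a double bond and S2-O5 drops to a single bond. The step drawn here, read from left to right, is a syn elimination of a thiosulfinate over five centres, giving a thiocarbonyl compound and a sulfenic acid.

The drawing leaves three things open: how high the barrier is, how long the changing bonds are at the saddle point, and where on the path that point stands. The forecaster reasoned that O5 would act as an internal base on H4. It pictured O5 reaching H4 over a ring of O5, S2, S1, C4 and H4. It thought the aryl ring and the sulfur on C4 should weaken H4-C4. It judged the sulfur-sulfur bond to be weak by nature. Against this it expected the five-atom ring to hamper the approach of O5 to H4. It also thought the thiocarbonyl product would be of limited stability. From these points the forecaster inferred a single figure for the barrier. It guessed a length for H4-O5 with the hydrogen roughly midway between C4 and O5. It guessed a stretched S1-S2 that would be on its way to breaking and still unbroken. It pictured bond making and bond breaking at about equal completion. It concluded that the transition state would be central.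

What has to be settled first is whether a saddle point of this kind exists. The optimised structure has a single imaginary frequency of 1247i cm-1, and the path runs in one stage. Which atoms move in that mode? H4-O5 makes up 50% of the stretching of the three forming and breaking bonds in the imaginary mode, H4-C4 makes up 50% of the stretching of the three forming and breaking bonds in the imaginary mode and S1-S2 makes up 0% of the stretching of the three forming and breaking bonds in the imaginary mode.

What length does the new bond take? The end of the path has H4-O5 at 0.98 Å at the product end of the path, and the saddle point has H4-O5 at 1.25 Å at the transition state. The forecast of 1.35 Å for H4-O5 was 0.10 Å too long, which counts as a hit. On the carbon side the structures set H4-C4 at 1.10 Å at the reactant end of the path beside H4-C4 at 1.35 Å at the transition state. And the sulfur-sulfur bond? The calculation sets S1-S2 at 2.23 Å at the reactant end of the path beside S1-S2 at 2.56 Å at the transition state. The forecast of 2.65 Å for S1-S2 was 0.09 Å too long, which counts as a hit.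

What does this motion cost? One convention comes first: the setting, unless another is named: free energy (harmonic, 1 M), ωB97M-V/def2-TZVP//B3LYP-D3(BJ)/def2-SVP, the gas phase, with a barrier measured from the minimum at the reactant end of the path. How does the path end? The step carries a 10.5 kcal/mol reaction energy at ωB97M-V/def2-TZVP//B3LYP-D3(BJ)/def2-SVP in the gas phase, in free energy (harmonic, 1 M), between the minima at the two ends of the path. Does the surrounding medium matter for the climb? Going from the gas phase to the SMD (solvation model based on density) continuum model of acetonitrile at B3LYP-D3(BJ)/def2-SVP, in electronic energy, moves the barrier, counted from the reactant at its lowest located minimum, by 0.5 kcal/mol: the two values count as about the same. How much rests on the choice of method? Level after level on the same structures (the saddle point and the minima on both sides, from B3LYP-D3(BJ)/def2-SVP), the barrier in free energy (harmonic, 1 M) above the minimum at the reactant end of the path in the gas phase reads 10.9 kcal/mol at B3LYP-D3(BJ)/def2-SVP, 16.2 kcal/mol at M06-2X/6-31G(d), 19.6 kcal/mol at M06-2X/def2-TZVP, 10.8 kcal/mol at PBE0-D3(BJ)/def2-SVP and 21.8 kcal/mol at ωB97M-V/def2-TZVP. The blind forecast of 27.0 kcal/mol for the barrier in free energy (harmonic, 1 M) above the minimum at the reactant end of the path at ωB97M-V/def2-TZVP//B3LYP-D3(BJ)/def2-SVP in the gas phase was 5.2 kcal/mol too high.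

Where, then, does the saddle point stand? That needs bond orders. The bond orders are of Wiberg's kind, in the IAO basis and the charges are IAO charges, at B3LYP-D3(BJ)/def2-SVP. The calculation assigns an H4-O5 bond order of 0.43 at the transition state, an H4-C4 bond order of 0.45 and an S1-S2 bond order of 0.44. What of the two bonds that stay in place? Here the saddle point has a C4-S1 bond order of 1.30 and an S2-O5 bond order of 1.11. The charges on that sulfur and oxygen need a check as well. The first shows S2 with a charge of 0.96 e at the reactant end of the path and S2 with a charge of 0.71 e at the transition state. The second shows O5 with a charge of -0.80 e at the reactant end of the path and O5 with a charge of -0.65 e at the transition state. How much of each change is done? H4-O5 has made 50% of its change in bond order, H4-C4 has made 53% of its change in bond order and S1-S2 has made 47% of its change in bond order. The three forming and breaking bonds have made 50% of their change in bond order on average, and along the path H4-C4 and H4-O5 change together. The blind forecast that the transition state would be central holds: the saddle point is central.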